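A: Take the step as drawn, `C[C@@H:5]1[CH:9]=[C:4](OC(F)(F)F)[CH2:3][N:6]=[N:2]1>>C/[CH:5]=[CH:9]/[C:4](OC(F)(F)F)=[CH2:3].[N:6]#[N:2]`. C5 carries a methyl group and is bonded to N2. C3 is a methylene bonded to N6, and the trifluoromethoxy group stands on C4, next to C3. The ring has six atoms: N2, N6, C3, C4, C9 and C5. N2 and N6 are joined by a double bond, and so are C9 and C4.

B: And what has to change?

A: C5-N2 and C3-N6 break, C9-C4 drops to a single bond, C5-C9 and C4-C3 rise to double bonds, and N6-N2 becomes the triple bond of dinitrogen. As drawn, from left to right, this step is a retro-Diels-Alder loss of dinitrogen from a 3,6-dihydropyridazine to a diene.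

B: What barrier would one expect from the structures alone?

A: The forecaster reasoned that two sigma bonds would break in concert and that the ring would have to flatten, so the barrier should pay for both. It reasoned that the strength of the forming triple bond would keep the barrier beneath that of a step releasing a carbon dienophile.

B: And the overall energy?

A: The forecaster judged that trading an azo double bond and two carbon-nitrogen single bonds for a triple bond plus a conjugated diene would be strongly downhill.

B: How high is the saddle point, then?

A: Energies are given in electronic energy at ωB97M-V/def2-TZVP//B3LYP-D3(BJ)/def2-SVP in the gas phase, unless something else is named, and a barrier is counted from the reactant at its lowest located minimum. The calculation arrives at an 11.6 kcal/mol barrier in electronic energy above the reactant at its lowest located minimum at ωB97M-V/def2-TZVP//B3LYP-D3(BJ)/def2-SVP in the gas phase. On the height of this climb, the blind forecast of 30.0 kcal/mol for the barrier in electronic energy above the reactant at its lowest located minimum at ωB97M-V/def2-TZVP//B3LYP-D3(BJ)/def2-SVP in the gas phase was 18.4 kcal/mol too high.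

B: Does the height depend on the method, with the geometries left alone?

A: With the saddle point and the minima on both sides kept as optimised at B3LYP-D3(BJ)/def2-SVP, the barrier in electronic energy above the reactant at its lowest located minimum in the gas phase comes to 8.4 kcal/mol at B3LYP-D3(BJ)/def2-SVP, 7.3 kcal/mol at B3LYP/6-31G(d), 11.4 kcal/mol at M06-2X/6-31G(d), 12.1 kcal/mol at ωB97X-D/def2-TZVP and 11.6 kcal/mol at ωB97M-V/def2-TZVP.

B: And the shifts against the method that supplied the geometries?

A: In electronic energy in the gas phase, the change from B3LYP-D3(BJ)/def2-SVP to M06-2X/6-31G(d)//B3LYP-D3(BJ)/def2-SVP raises the barrier, counted from the reactant at its lowest located minimum, by 3.0 kcal/mol. Next, in electronic energy in the gas phase, the change from B3LYP-D3(BJ)/def2-SVP to ωB97X-D/def2-TZVP//B3LYP-D3(BJ)/def2-SVP raises the barrier, counted from the reactant at its lowest located minimum, by 3.7 kcal/mol.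

B: Where does the step lead?

A: The step comes with a -38.3 kcal/mol reaction energy in electronic energy between the minima at the two ends of the path at ωB97M-V/def2-TZVP//B3LYP-D3(BJ)/def2-SVP in the gas phase. Beside it stands a -33.9 kcal/mol reaction energy in electronic energy between the minima at the two ends of the path at B3LYP-D3(BJ)/def2-SVP in the gas phase. The calculation also has a -38.3 kcal/mol reaction energy in electronic energy between the separate, relaxed molecules of the two sides at ωB97M-V/def2-TZVP//B3LYP-D3(BJ)/def2-SVP in the gas phase. The blind forecast of -47.0 kcal/mol for the reaction energy in electronic energy between the separate, relaxed molecules of the two sides at ωB97M-V/def2-TZVP//B3LYP-D3(BJ)/def2-SVP in the gas phase was 8.7 kcal/mol too low.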